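The forecaster could see the structures, the bonds that change, the level and the medium. It could see no number of the calculation. I start from the same place. Here is the step as drawn: `O=c1o[cH:1][c:8](-c2ccccc2)[cH:2][cH:9]1.CS[C:7]#[CH:3]>>CS[C:7]1=[CH:3][C@@H:1]2OC(=O)[C@H:9]1[CH:2]=[C:8]2c1ccccc1`. The step drawn here, read from left to right, is a Diels-Alder reaction of a 2-pyrone with an alkyne. Partner A is `O=c1[cH:9][cH:2][c:8](-c2ccccc2)[cH:1]o1`, which bears C1, C2, C8 and C9, and partner B is `[CH:3]#[C:7]SC`, which bears C3 and C7.

I read the drawing now. Partner A is a six-membered ring holding one oxygen. C1 sits next to that oxygen. C9 sits next to the carbonyl carbon. C8 carries the phenyl group. Partner B has a triple bond at its end. C7 carries the methylthio group, and C3 carries hydrogen. Two bonds form: C9-C7 and C1-C3. So the ring oxygen and the carbonyl carbon end up as a bridge between C1 and C9. C2-C8 rises to a double bond. C8-C1 drops to a single bond. C9-C2 drops to a single bond too. C7-C3 goes from triple to double in the drawing.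

Now the forecast. The forecaster reasoned that partner A should be a reluctant partner, because the conjugation of its ring and lactone would have to be broken. It thought the methylthio group only a weak activator. The forecaster assumed that the triple bond would be a modest partner as well. It reasoned that C9 should be the nucleophilic end and, mistakenly, that C3 should be the electrophilic end: the methylthio group is a π donor and makes C3 the nucleophilic end of the alkyne. From that mistaken premise, the forecaster thought the pairing of C9 with C7 a mismatch. Twisting the ring of partner A would cost energy too. The forecaster concluded that all of this should show in the barrier. It inferred from the assumed polarization that C9-C7 would be the longer bond at the transition state. It expected C1-C3 to be the more advanced one. The forecaster pictured a central transition state, since the ring would lose its conjugation.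

I turn to the calculation. For the energies, unless something else is named, an energy here is an electronic energy at ωB97M-V/def2-TZVP on geometries from B3LYP-D3(BJ)/def2-SVP in the gas phase, and a barrier is counted from the separated molecules. The balance of the whole step is a -43.4 kcal/mol reaction energy in electronic energy between the separate, relaxed molecules of the two sides at ωB97M-V/def2-TZVP//B3LYP-D3(BJ)/def2-SVP in the gas phase. The climb comes out as a barrier in electronic energy above the separated molecules at ωB97M-V/def2-TZVP//B3LYP-D3(BJ)/def2-SVP in the gas phase that comes to 22.3 kcal/mol. The blind forecast of 28.0 kcal/mol for the barrier in electronic energy above the separated molecules at ωB97M-V/def2-TZVP//B3LYP-D3(BJ)/def2-SVP in the gas phase came out 5.7 kcal/mol too high.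

Next, the frontier levels. Partner A brings the HOMO of partner A at -6.4 eV at B3LYP-D3(BJ)/def2-SVP and the LUMO of partner A at -1.9 eV at B3LYP-D3(BJ)/def2-SVP. Partner B brings the HOMO of partner B at -6.2 eV at B3LYP-D3(BJ)/def2-SVP and the LUMO of partner B at -0.1 eV at B3LYP-D3(BJ)/def2-SVP. The gap from the HOMO of partner B to the LUMO of partner A at B3LYP-D3(BJ)/def2-SVP, 4.2 eV, is smaller than the gap from the HOMO of partner A to the LUMO of partner B at B3LYP-D3(BJ)/def2-SVP, 6.2 eV.

Where do the forming bonds end up? The product has a C9-C7 distance of 1.53 Å at the product end of the path and a C1-C3 distance of 1.52 Å. I go back to the saddle point. The optimised structure has a C9-C7 distance of 3.24 Å at the transition state. The forecast of 2.45 Å for C9-C7 came out 0.79 Å too short. The other forming bond comes next. There the saddle point shows a C1-C3 distance of 1.87 Å. The forecast of 2.20 Å for C1-C3 came out 0.33 Å too long.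

Now, how far has each bond come? The charges are IAO charges and the bond orders are of Wiberg's kind, in the IAO basis, at B3LYP-D3(BJ)/def2-SVP. As for charge, partner B has given up 0.10 e of charge at the transition state, and partner A has taken up 0.10 e of charge at the transition state. The path runs in two stages through a single transition state, with no minimum between them. The forming bonds stand at C9-C7 with a bond order of 0.09 at the transition state and C1-C3 with a bond order of 0.52. The bonds of the old ring show C2-C8 with a bond order of 1.28, C9-C2 with a bond order of 1.58 and C8-C1 with a bond order of 1.22. The alkyne carbons show C7-C3 with a bond order of 2.24. C9-C7 has made 9% of its change in bond order, and C1-C3 has made 52% of its change in bond order. Along the path C9-C7 lags behind C1-C3. The two forming bonds have made 30% of their change in bond order on average at the transition state, with a synchronicity of 0.29 at the transition state. The blind forecast that the transition state would be central does not hold: the transition state is early.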